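Let us begin with what sits on the reacting atoms in the drawing: `O=C[C:2](COC/[CH:6]=[CH:8]/[CH:7]=[CH2:3])=[CH2:1]>>O=C[C@@:2]12COC[C@@H:6]1[CH:8]=[CH:7][CH2:3][CH2:1]2`. C2 carries an aldehyde group and a methylene of the tether, and it is double-bonded to C1, a bare methylene end. C6 carries the other methylene of the tether and lies in the chain C3, C7, C8, C6, whose far end C3 is again a methylene end. Between C2 and C6 the tether runs through a methylene, the ether oxygen and a second methylene, so those two carbons are tied by a three-atom link. Two new bonds are needed: C3-C1 forms and C6-C2 forms. In the chain, C3-C7 drops to a single bond, C8-C6 drops to a single bond and C7-C8 rises to a double bond, while C1-C2 drops to a single bond. On the right of the board we have `O=C[C@]12CCC=C[C@H]1COC2`, a six-membered carbocycle fused to a five-membered ring that contains the ether oxygen.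

As drawn, from left to right, this step is an intramolecular Diels-Alder reaction.

From these structures the forecaster reasoned that both new bonds would form in one event, with one stage and no intermediate. The forecaster expected the aldehyde on C2 to polarize the alkene and make C1 the electron-poor end that pairs with C3. C3-C1 should then change ahead of C6-C2. The forecaster reasoned that C6-C2 would build the quaternary centre bearing the aldehyde and the tether and would lag. The forecaster judged the barrier from the short tether and the modestly activated alkene. The forecaster pictured a central transition state.

Now we walk the path. The setting, unless another is named: electronic energy, B3LYP-D3(BJ)/def2-SVP, the gas phase, with a barrier measured from the minimum at the reactant end of the path. The bond orders are of Wiberg's kind, in the IAO basis.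

Let us keep our eyes on the pairs C3, C1 and C6, C2: 3% of the way along the stretch of the path in which the bonds change, the electronic energy at B3LYP-D3(BJ)/def2-SVP in the gas phase lies 6.0 kcal/mol above the minimum at the reactant end of the path; C3-C1 measures 2.65 Å (bond order 0.08), C6-C2 measures 2.72 Å (0.04).

Where does the transition state lie? The transition state is reached at 39% of the stretch of the path in which the bonds change. The blind forecast that the transition state would be central does not hold: at the transition state the two forming bonds stand, on average, at 32% of their change in bond order; under 40% counts as early and over 60% as late, so it is early; the per cent of the stretch measures something else, the place on the way.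

How high is that saddle point? The calculation gives an 18.0 kcal/mol barrier above the minimum at the reactant end of the path, in electronic energy at ωB97M-V/def2-TZVP//B3LYP-D3(BJ)/def2-SVP in the gas phase. Beside it we write a 12.9 kcal/mol barrier above the minimum at the reactant end of the path, in electronic energy at B3LYP-D3(BJ)/def2-SVP in the gas phase. The blind forecast of 24.0 kcal/mol for the barrier in electronic energy above the minimum at the reactant end of the path at B3LYP-D3(BJ)/def2-SVP in the gas phase turned out 11.1 kcal/mol too high.

Do C3-C1 and C6-C2 change together or one after the other? C3-C1 reaches half of its change at 43% of the stretch of the path in which the bonds change, and C6-C2 reaches half of its change at 60% of that stretch. The blind forecast that C3-C1 would change before C6-C2 along the path has the numbers leaning in its favour: they put C3-C1 ahead, though not by enough on every measure for a firm call.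

On the form of the whole path, the forecast that the path would run in one stage holds: the path runs in one stage.

Back to C3-C1 and C6-C2 once more: 75% of the way along the stretch of the path in which the bonds change, the electronic energy at B3LYP-D3(BJ)/def2-SVP in the gas phase lies 8.3 kcal/mol below the minimum at the reactant end of the path; C3-C1 measures 1.63 Å (bond order 0.93), C6-C2 measures 2.09 Å (0.65).

The point at 75% of that stretch is not the path's end: its energy stands 29.9 kcal/mol above the minimum at the product end of the path. For the whole step the calculation has a reaction energy of -38.2 kcal/mol between the minima at the two ends of the path, in electronic energy at B3LYP-D3(BJ)/def2-SVP in the gas phase.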